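Which bonds have to be made and broken in `[N-:3]=[N+:5]=[O:8].COC(OC)/[CH:7]=[CH:9]\C>>COC(OC)[C@H:7]1[O:8][N:5]=[N:3][C@H:9]1C`, and what sits at the atoms that carry them? The step drawn here, read from left to right, is a 1,3-dipolar cycloaddition of nitrous oxide to an alkene. O8-C7 and N3-C9 are the two new bonds, and no bond is lost outright. O8-N5 drops to a single bond, and C7-C9 drops to a single bond. On the left stands nitrous oxide, `[N-:3]=[N+:5]=[O:8]`, a chain of three atoms with N5 in the middle: N3 carries the formal negative charge, N5 the formal positive charge, and a double bond joins N5 to each neighbour. Its partner, `COC(OC)/[CH:7]=[CH:9]\C`, is an open-chain alkene with its double bond between C7 and C9. C7 carries one hydrogen and a carbon that bears two methoxy groups; C9 carries one hydrogen and a methyl group. These two substituents stand cis across the double bond as drawn. On the right stands one neutral molecule, `COC(OC)[C@H:7]1[O:8][N:5]=[N:3][C@H:9]1C`, a five-membered ring that runs C7, O8, N5, N3, C9 and back to C7, with no formal charges. C7 and C9 are stereocentres in the product as drawn. By reaction energy is meant the difference between the separate, relaxed molecules of the two sides; the geometries come from B3LYP-D3(BJ)/def2-SVP and stay the same at both levels; all energies are electronic energies in the gas phase. From B3LYP-D3(BJ)/def2-SVP to B3LYP-D3(BJ)/def2-TZVP this step's reaction energy goes from -11.2 kcal/mol to -6.6 kcal/mol: the reaction energy shifts by +4.6 kcal/mol. Over 284 counted steps of this class, the median shift is +4.0 kcal/mol, with eight of ten between +3.4 kcal/mol and +4.7 kcal/mol; among those counted, this step lies inside that span. With a further step of this class in hand, add 4.0 kcal/mol to its reaction energy at B3LYP-D3(BJ)/def2-SVP to estimate the one at B3LYP-D3(BJ)/def2-TZVP, usually to within 0.7 kcal/mol (how far that span reaches from its median); such a margin covers the move from one level to the other and says nothing of the error left at the second. This step by the rule: -11.2 kcal/mol plus 4.0 kcal/mol comes to -7.2 kcal/mol, against -6.6 kcal/mol at B3LYP-D3(BJ)/def2-TZVP, 0.6 kcal/mol away, inside the margin; taken over unchanged, the value at B3LYP-D3(BJ)/def2-SVP would lie 4.6 kcal/mol from the one at B3LYP-D3(BJ)/def2-TZVP.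

How often such an estimate holds was counted on some computed cases of the class; for further cases it may hold less often.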